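Two hydroxyl groups on one carbon and a hydroperoxy group on the carbon next to it stand out in the reactant of this step: `C[CH2:6][C:9](O)(O)[C@@H:5](C)[O:8]O>>C[CH2:6][C@@H:5](C)[C:9](O)(O)[O:8]O`. A carbon-carbon bond forms, a carbon-oxygen bond forms, a carbon-carbon bond breaks and a carbon-oxygen bond breaks: this pattern the step shares with the other members of its class, steps that start from one molecule, all from two public data sets, all recomputed at one level. For the class it counts which bonds change and which of them share an atom, nothing else in the molecule; no member has more than 10 non-hydrogen atoms.

What does each reacting atom carry in the reactant? C9 is the carbon with the two hydroxyl groups, and its other two bonds go to C6 and C5, so C9 carries no hydrogen. C6 is the methylene carbon of an ethyl group. C5 bears one hydrogen, a methyl group and O8. O8 is the oxygen of the hydroperoxy group that is bonded to carbon, and its partner oxygen carries the hydrogen. The carbon skeleton is an unbranched chain of five atoms: methyl carbon, C6, C9, C5, methyl carbon.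

Which bonds change? C9-C6 breaks and C5-C6 forms. C5-O8 breaks and C9-O8 forms.

What shape do the reacting atoms take at the saddle point? C5, C6, C9 and O8 form a ring of four atoms there.

What is new in the product? C5 now bears the ethyl group, through C6, and the carbon skeleton is branched at C5. C9 now bears the hydroperoxy group, through O8, beside its two hydroxyl groups, which makes three oxygens on that carbon.

In this class one molecule passes through the saddle point; level, geometries and harmonic frequencies: B3LYP-D3(BJ)/def2-SVP, gas phase; both barriers count from the minimum at the reactant end of the path. To the electronic barrier is added the change in zero-point energy, the energy that a molecule's vibrations keep even at absolute zero. This step's barrier: 80.5 kcal/mol in electronic energy, 76.2 kcal/mol with zero-point energy; the correction is -4.3 kcal/mol. Four in five of 92 counted steps of the class show a correction from -5.2 kcal/mol to -3.1 kcal/mol, median -4.3 kcal/mol; this step's correction lies inside that range. Taking 4.3 kcal/mol off the electronic barrier of each of these steps gave the one with zero-point energy to within 1.2 kcal/mol in at least four cases in five: the margin to keep. Applied here the rule yields 76.2 kcal/mol, the calculation 76.2 kcal/mol; that leaves 0.0 kcal/mol, which is inside the margin.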